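`COC(=O)[c:8]1c(=O)o[cH:4][cH:3][cH:6]1.C[C:1](CO)=[CH2:5]`

A methyl ester group sits on C8 of the pyrone, the ring oxygen sits on C4, and a methyl and a hydroxymethyl group sit on C1 of the alkene, whose other end, C5, is a methylene end: `COC(=O)[c:8]1c(=O)o[cH:4][cH:3][cH:6]1.C[C:1](CO)=[CH2:5]>>COC(=O)[C@@:8]12C(=O)O[C@@H:4]([CH:3]=[CH:6]1)[C@:1](C)(CO)[CH2:5]2`. The step drawn here, read from left to right, is a Diels-Alder reaction of a 2-pyrone with an alkene.

The pyrone `COC(=O)[c:8]1[cH:6][cH:3][cH:4]oc1=O` is a six-membered ring of five carbons and one oxygen. Its lactone carbonyl carbon stands between C8 and the ring oxygen, and the ring oxygen is joined to C4. C8 carries the ester group and no hydrogen, while C6, C3 and C4 carry one hydrogen each. In one drawing of the ring, the diene is made up of C8, C6, C3 and C4, with double bonds at C8-C6 and C3-C4 and a single bond at C6-C3. The alkene `[CH2:5]=[C:1](C)CO` has its double bond at C5-C1. C5 carries two hydrogens. C1 carries no hydrogen, and the hydroxyl group stands one carbon away from it, on the hydroxymethyl group.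

The two termini of the diene meet the two ends of the alkene. C8-C5 forms, joining the ester-bearing carbon to the methylene end, and C4-C1 forms, joining the carbon bearing the ring oxygen to the carbon bearing the methyl and hydroxymethyl groups. In the same step, C5-C1 drops to a single bond, C8-C6 and C3-C4 each drop to a single bond, and C6-C3 rises to a double bond. Two bonds form, and no bond breaks.

The product `COC(=O)[C@:8]12[CH:6]=[CH:3][C@H:4](OC1=O)[C@:1](C)(CO)[CH2:5]2` is bicyclic: a new six-membered carbocycle holds C8, C6, C3, C4, C1 and C5, and the lactone unit of carbonyl carbon and ring oxygen bridges C8 and C4. C8 and C1 are now quaternary carbons, and C4 keeps its hydrogen.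

Both barriers count from the separated molecules, at B3LYP-D3(BJ)/def2-SVP, with geometries and harmonic frequencies of that level, as ideal gases at 298.15 K and 1 atm each; in this class two molecules meet at the saddle point. A Gibbs free energy of activation adds to the electronic barrier the changes in zero-point energy, thermal enthalpy and, times minus the temperature, entropy. This reaction's barrier: 13.2 kcal/mol in electronic energy, 29.4 kcal/mol in free energy; the correction is +16.2 kcal/mol. Two molecules become one unit at the saddle point, so free motion turns into vibration: the entropy term alone comes to +15.4 kcal/mol. 34 reactions counted for the class: a median correction of +15.5 kcal/mol, four in five between +14.8 kcal/mol and +16.1 kcal/mol; here it lies over that range. What to try on a further reaction of the class: add 15.5 kcal/mol, allow a margin of 0.7 kcal/mol; at least four cases in five stayed inside that. 13.2 kcal/mol plus 15.5 kcal/mol makes 28.7 kcal/mol; computed: 29.4 kcal/mol; the gap, 0.7 kcal/mol, lies inside the margin; the margin is the longer of that range's two sides from the median, so a reaction beyond the end nearer the median can still lie inside it.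

How often such an estimate holds was counted on some computed cases of the class; for further cases it may hold less often.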